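Which bonds have to be made, and which have to give way, in `[N-:4]=[N+:8]=[O:3].O=[N+]([O-])[C:1]1=[CH:6]CCC1>>O=[N+]([O-])[C@@:1]12CCC[C@@H:6]1[O:3][N:8]=[N:4]2`? O3-C6 forms, and N4-C1 forms. C6-C1 drops to a single bond, and O3-N8 drops to a single bond. C1 carries the nitro group, C6 carries a hydrogen, and both atoms belong to a ring of five carbons. The new bonds join C1, N4, N8, O3 and C6 into a second ring of five atoms. The step drawn here, read from left to right, is a 1,3-dipolar cycloaddition of nitrous oxide to an alkene.

What has to be known before anyone quotes a barrier for this step? From which starting point is it counted? How much does it move with the level of theory, and with the medium around the molecules? Where does the step end?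

A number needs a convention first: unless something else is named, barriers are counted from the separated molecules and given in electronic energy, in the gas phase, at ωB97M-V/def2-TZVP//B3LYP-D3(BJ)/def2-SVP. The calculation assigns the saddle point a barrier of 27.0 kcal/mol at ωB97M-V/def2-TZVP//B3LYP-D3(BJ)/def2-SVP in the gas phase, in electronic energy, above the separated molecules.

But the two molecules also meet in a complex, a minimum of its own at the reactant end of the path. From that complex the same saddle point carries a barrier of 30.0 kcal/mol at ωB97M-V/def2-TZVP//B3LYP-D3(BJ)/def2-SVP in the gas phase, in electronic energy, above the complex of the two partners. How far apart do the two starting points lie at the level that produced the geometries? Counted from the complex of the two partners the barrier in electronic energy at B3LYP-D3(BJ)/def2-SVP in the gas phase is 4.3 kcal/mol higher than counted from the separated molecules. The depth of the complex is no sharp number here: in a double-zeta basis close partners borrow each other's basis functions, and that lowers both the complex and the transition state by a few kcal/mol against the separated molecules.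

The next doubt concerns the method, and the structures can stay untouched while it is tested. With the saddle point and the minima on both sides kept as optimised at B3LYP-D3(BJ)/def2-SVP, the barrier in electronic energy above the separated molecules in the gas phase comes to 22.4 kcal/mol at B3LYP-D3(BJ)/def2-SVP, 21.0 kcal/mol at B3LYP-D3(BJ)/6-31G(d), 30.0 kcal/mol at M06-2X/def2-TZVP, 22.7 kcal/mol at PBE0-D3(BJ)/def2-SVP and 27.0 kcal/mol at ωB97M-V/def2-TZVP.

What does each of the others do, held against the level that produced the geometries? Take first the one that keeps the functional and swaps the basis: set against B3LYP-D3(BJ)/def2-SVP, B3LYP-D3(BJ)/6-31G(d)//B3LYP-D3(BJ)/def2-SVP lowers the barrier, counted from the separated molecules, by 1.4 kcal/mol; both barriers are in electronic energy in the gas phase. Next comes a different functional on the same basis: set against B3LYP-D3(BJ)/def2-SVP, PBE0-D3(BJ)/def2-SVP//B3LYP-D3(BJ)/def2-SVP moves the barrier, counted from the separated molecules, by 0.3 kcal/mol: the two values count as about the same; both barriers are in electronic energy in the gas phase. Then comes a change of both: set against B3LYP-D3(BJ)/def2-SVP, M06-2X/def2-TZVP//B3LYP-D3(BJ)/def2-SVP raises the barrier, counted from the separated molecules, by 7.6 kcal/mol; both barriers are in electronic energy in the gas phase.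

Does a surrounding continuum shift the count? One solvent comes first, in two models: the barrier, counted from the separated molecules, moves by 0.9 kcal/mol on the way from the gas phase into a conductor-like polarizable continuum model of acetonitrile, at B3LYP-D3(BJ)/def2-SVP, in electronic energy: the two values count as about the same; the barrier, counted from the separated molecules, moves by 0.4 kcal/mol on the way from the gas phase into the SMD (solvation model based on density) continuum model of acetonitrile, at B3LYP-D3(BJ)/def2-SVP, in electronic energy: the two values count as about the same. A second solvent goes through the same two models: the barrier, counted from the separated molecules, moves by 0.5 kcal/mol on the way from the gas phase into a conductor-like polarizable continuum model of toluene, at B3LYP-D3(BJ)/def2-SVP, in electronic energy: the two values count as about the same; the barrier, counted from the separated molecules, moves by 0.1 kcal/mol on the way from the gas phase into the SMD (solvation model based on density) continuum model of toluene, at B3LYP-D3(BJ)/def2-SVP, in electronic energy: the two values count as about the same.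

Where does the step lead? The step shows a reaction energy of -3.1 kcal/mol at B3LYP-D3(BJ)/def2-SVP in the gas phase, in electronic energy, between the minima at the two ends of the path. It also shows a reaction energy of -9.3 kcal/mol at ωB97M-V/def2-TZVP//B3LYP-D3(BJ)/def2-SVP in the gas phase, in electronic energy, between the minima at the two ends of the path.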